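`CC[N-:1]/[N+:5](C)=[N:8]/C.FC(F)[C:9]#[CH:2]>>CC[N:1]1[N:5](C)[N:8](C)[CH:2]=[C:9]1C(F)F`

`C/[N:8]=[N+:5](\C)[N-:1]C(=O)C(F)(F)F.FC(F)[C:9]#[CH:2]>>C[N:8]1[N:5](C)[N:1](C(=O)C(F)(F)F)[C:9](C(F)F)=[CH:2]1`

The pair shown is made of two reactions of a single class: from left to right as drawn, a 1,3-dipolar cycloaddition of an azimine to an alkyne each time.

Both reactions share the same alkyne on the left-hand side, with a hydrogen on its terminal carbon C2 and a difluoromethyl group on C9. Both also share the azimine chain of three nitrogens, N1, N5 and N8, which carries a methyl group on N5 and another on N8. In this chain, N5 bears a formal positive charge and N1 a formal negative charge. Each right-hand side is one neutral molecule, with N1, N5, N8, C2 and C9 joined in a ring of five atoms. Two bonds form, N8-C2 and N1-C9, and these are the bonds that the right-hand side has and the left-hand side has not. No bond breaks as drawn. N8-N5 drops to a single bond, and C2-C9, triple on the left-hand side, is double on the right-hand side. The formal charges on N1 and N5 are gone on the right-hand side. The changed group stands on N1: in the ethyl member it is an ethyl group, attached through its methylene carbon, and in the trifluoroacetyl member a trifluoroacetyl group, attached through its carbonyl carbon. On the left-hand side it sits on the negatively charged end of the chain. On the right-hand side it sits on the ring atom N1, directly on an atom whose bonds change and next to C9 and N5.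

Two reaction energies within 1.0 kcal/mol of each other are too close to call; otherwise the more negative one is named as the lower; in the solvent model no structure is relaxed again: reactants and products stand as optimised in the gas phase; the level B3LYP-D3(BJ)/def2-SVP and electronic energy are common to the four reaction energies; right-hand side less left-hand side, taken between the separate, relaxed molecules of the two sides: that is either member's reaction energy. The ethyl member's reaction energy in the gas phase amounts to -60.9 kcal/mol, the trifluoroacetyl member's to -69.6 kcal/mol; the difference comes to 8.7 kcal/mol, and the lower value belongs to the trifluoroacetyl member. In a conductor-like polarizable continuum model of acetonitrile the reaction energy of the ethyl member is -55.2 kcal/mol and that of the trifluoroacetyl member -59.8 kcal/mol: a difference of 4.6 kcal/mol, and the trifluoroacetyl member lies lower. The difference, the trifluoroacetyl member's reaction energy less the ethyl member's, is itself a reaction energy: that of a formal exchange, the trifluoroacetyl member's reaction run forwards and the ethyl member's run backwards. The shifts from the gas phase to the conductor-like model of acetonitrile are +5.7 kcal/mol (the ethyl member) and +9.8 kcal/mol (the trifluoroacetyl member): the difference goes from -8.7 kcal/mol to -4.6 kcal/mol, a change of 4.1 kcal/mol. The count for this class covers 570 pairs built from 377 reactions: a pair's difference changes by a median of 1.4 kcal/mol, against 6.7 kcal/mol for a reaction energy alone, both as sizes; in eight pairs out of ten the change is 3.1 kcal/mol or less; 447 pairs can be ranked in the gas phase, and in the conductor-like model of acetonitrile the ranking is unchanged in 399, reversed in 4 and lost, as too close, in 44; this pair is part of that count. On a further pair from this class, no correction is applied: the difference in the gas phase is taken over in the conductor-like model of acetonitrile, and eight times out of ten that misses by 3.1 kcal/mol or less; in 399 of the 447 ranked pairs the lower member stays the same; the 1.4 kcal/mol of a difference compares with 6.7 kcal/mol for a reaction energy on its own: at least double; agreement between the two settings is counted; the accuracy of the continuum model is a separate matter. This pair: a change of 4.1 kcal/mol in the difference, outside the 3.1 kcal/mol that covers eight pairs in ten; the trifluoroacetyl member stays the lower member, in the gas phase and in the conductor-like model of acetonitrile.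

How often such an estimate holds was counted on some computed cases of the class; for further cases it may hold less often.

On the same geometries the more reliable ωB97M-V/def2-TZVP gives gas-phase reaction energies of -59.3 kcal/mol for the ethyl member and -65.8 kcal/mol for the trifluoroacetyl member.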